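Both reactants are five-membered rings of one oxygen and four carbons: `N[c:8]1o[cH:1][c:5](O)[c:4]1O` is the hydroxy member and `C[c:5]1[cH:1]o[c:8](N)[c:4]1O` the methyl member. In each, C8 bears the amino group, C4 bears a hydroxy group, and C1 bears only hydrogen. The two carbons next to the ring oxygen are C8 and C1. The C8-C1 bond forms across the ring, as in `N[c:8]1o[cH:1][c:5](O)[c:4]1O>>N[C:8]12O[CH:1]1[C:5](O)=[C:4]2O`. The products `N[C:8]12O[CH:1]1[C:5](O)=[C:4]2O` and `C[C:5]1=[C:4](O)[C@@:8]2(N)O[C@@H:1]12` each hold a three-membered ring with the oxygen, joined to a four-membered carbon ring. The one change lies on C5, which carries hydroxy in one member and methyl in the other. C5 itself takes no part in the new bond; it is bonded to C1 and to C4, next to one end of the closing bond.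

From the structures one would expect a high barrier in both members and only a slight influence of the group on C5. The forecaster reasoned that the electrons of the four ring carbons would shift toward the new bond and leave a growing alkene between C4 and C5. It thought that a hydroxy group on C5 would donate to this alkene better than methyl could, and that with its neighbour on C4 it would support any electron deficiency arising at C5. The forecaster judged that the same group would also stabilise the flat reactant, but it thought this effect would be the weaker one. The hydroxy member was therefore expected to have the lower barrier, by a narrow margin.

For the energies, barriers are counted from the minimum at the reactant end of the path; unless something else is named they are given in electronic energy, in the gas phase, at ωB97M-V/def2-TZVP//B3LYP-D3(BJ)/def2-SVP. On the order of the two members, the blind forecast that the hydroxy member would have the lower barrier holds: the barrier in electronic energy above the minimum at the reactant end of the path at ωB97M-V/def2-TZVP//B3LYP-D3(BJ)/def2-SVP in the gas phase for the hydroxy member, 74.1 kcal/mol, is lower than that for the methyl member, 82.6 kcal/mol. From one member to the other, the barrier in electronic energy above the minimum at the reactant end of the path at ωB97M-V/def2-TZVP//B3LYP-D3(BJ)/def2-SVP in the gas phase of the hydroxy member lies 8.5 kcal/mol below that of the methyl member. The blind forecast of 1.5 kcal/mol for the gap by which the hydroxy member would lie below the other, both barriers taken in electronic energy above the minimum at the reactant end of the path at ωB97M-V/def2-TZVP//B3LYP-D3(BJ)/def2-SVP in the gas phase, came out 7.0 kcal/mol too small.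

The geometry's own level can be set beside this. There the hydroxy member has a barrier for the hydroxy member of 76.2 kcal/mol in electronic energy above the minimum at the reactant end of the path at B3LYP-D3(BJ)/def2-SVP in the gas phase. The methyl member has a barrier for the methyl member of 84.1 kcal/mol in electronic energy above the minimum at the reactant end of the path at B3LYP-D3(BJ)/def2-SVP in the gas phase.

The next question is how far the closing bond has come at each saddle point; bond orders are Wiberg bond orders in the IAO basis, at B3LYP-D3(BJ)/def2-SVP. For this bond, the share of its change in bond order that C8-C1 has made at the transition state of the methyl member, 41%, and that at the transition state of the hydroxy member, 44%, are about the same. As to position along the path, the transition state is central in both members. At the end of the step, the reaction energy in electronic energy between the minima at the two ends of the path at ωB97M-V/def2-TZVP//B3LYP-D3(BJ)/def2-SVP in the gas phase for the methyl member, 56.7 kcal/mol, is higher than that for the hydroxy member, 55.1 kcal/mol.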